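Student: How high is the barrier in `c1cc([CH:6]=[CH2:9])cs1.Clc1ccc([C:7](=[O:2])[O:8][OH:4])cc1>>c1cc([C@@H:6]2[CH2:9][O:4]2)cs1.Clc1ccc([C:7]([OH:2])=[O:8])cc1`, and how far along are the bonds at its transition state?

Tutor: The forecaster reasoned that a single oxygen atom would pass from the peroxide end of one molecule to the double bond of the other in one concerted move. The step drawn here, read from left to right, is an epoxidation of an alkene by a peracid (the Prilezhaev reaction). Partner A is `[CH2:9]=[CH:6]c1ccsc1`, which bears C6 and C9, and partner B is `[O:2]=[C:7]([O:8][OH:4])c1ccc(Cl)cc1`, which bears O2, O4, C7, O8 and H4.

Let us read the drawing with care. C6 carries the ring and is double-bonded to the end carbon C9. O4 is the outer oxygen of the peroxide chain, bonded to O8 and to H4, and O2 is the carbonyl oxygen on C7. Three bonds form, namely C9-O4, C6-O4 and H4-O2. Two break, namely O4-H4 and O4-O8.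

The forecaster reasoned that the thienyl ring would push electron density into C6, a premise that is probably mistaken, since such a ring mainly enriches the end carbon C9. It reasoned from that premise that O4 should draw close to C6 at the transition state. The forecaster expected the O4-O8 link to stretch and stay partly intact there. The forecaster argued that the chlorophenyl group would make O4 more electrophilic. The conjugating ring should ease the step as well. Some entropic cost of organising the two molecules should remain, counted only in part from a preformed complex. From these points the forecaster inferred a value for the free-energy barrier. The forecaster concluded that the transition state would be central, with bond formation incomplete and the peroxide bond partly cleaved.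

Now to the calculation. The saddle point carries a single imaginary frequency of 459i cm-1. The optimised structure has C6-O4 at 2.35 Å at the transition state. The forecast of 2.02 Å for C6-O4 proved 0.33 Å too short. The peroxide link begins with O4-O8 at 1.42 Å at the reactant end of the path and reaches O4-O8 at 1.81 Å at the transition state. The forecast of 1.82 Å for O4-O8 proved 0.01 Å too long, which counts as a hit. The remaining contacts at that point are C9-O4 at 1.97 Å, H4-O2 at 1.68 Å and O4-H4 at 1.00 Å.

How far has each bond come? Bond orders are Wiberg bond orders in the IAO basis and charges are IAO charges, at B3LYP-D3(BJ)/def2-SVP. The bond order of C9-O4 at the transition state, 0.37, is larger than that of C6-O4, 0.17. The bond order of O4-O8 at the transition state, 0.53, is smaller than that of O4-H4, 0.73. Measured against the whole path, O4-O8 has made 46% of its change in bond order at the transition state, and C9-O4 has made 39% of its change in bond order. Of the others, C6-O4 has made 20% of its change in bond order, H4-O2 has made 9% of its change in bond order, and O4-H4 has made 7% of its change in bond order. The several forming and breaking bonds have made 24% of their change in bond order on average. The blind forecast that the transition state would be central does not hold: the transition state is early.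

What about the course of the path? The path has a single stage. Within it, along the path H4-O2 and O4-H4 change together.

Charge passes between the two molecules as well: partner A has given up 0.32 e of charge at the transition state, and partner B has taken up 0.32 e of charge at the transition state. The frontier orbitals stand beside that: the gap from the HOMO of partner A to the LUMO of partner B at B3LYP-D3(BJ)/def2-SVP, 4.0 eV, is smaller than the gap from the HOMO of partner B to the LUMO of partner A at B3LYP-D3(BJ)/def2-SVP, 6.5 eV.

Now the energies: unless the sentence names something else, read every energy as free energy (low modes after Grimme, 1 atm) at PBE0-D3(BJ)/def2-SVP on geometries from B3LYP-D3(BJ)/def2-SVP in the gas phase and every barrier as measured from the complex of the two partners. Across the path the calculation gives a -54.7 kcal/mol reaction energy between the minima at the two ends of the path, in free energy (low modes after Grimme, 1 atm) at PBE0-D3(BJ)/def2-SVP//B3LYP-D3(BJ)/def2-SVP in the gas phase. At the saddle point, the 1.8 kcal/mol of electronic energy to distort partner A, the 24.5 kcal/mol of electronic energy to distort partner B and the electronic interaction energy of -15.7 kcal/mol between them add up to the barrier of 10.6 kcal/mol in electronic energy above the separated molecules at B3LYP-D3(BJ)/def2-SVP in the gas phase. Last comes the height you asked for, a barrier of 23.3 kcal/mol above the complex of the two partners, in free energy (low modes after Grimme, 1 atm) at PBE0-D3(BJ)/def2-SVP//B3LYP-D3(BJ)/def2-SVP in the gas phase. The blind forecast of 17.0 kcal/mol for the barrier in free energy (low modes after Grimme, 1 atm) above the complex of the two partners at PBE0-D3(BJ)/def2-SVP//B3LYP-D3(BJ)/def2-SVP in the gas phase proved 6.3 kcal/mol too low.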